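The opening thought on seeing `COC(=O)Cc1cc[n:6]cc1.[CH2:5]1[O:7][O:9]1>>COC(=O)Cc1cc[n+:6]([O-:7])cc1.[CH2:5]=[O:9]` would be of a large driving force: a three-membered peroxide ring should trade its weak oxygen-oxygen link for a strong carbonyl and a new nitrogen-oxygen bond. As drawn, from left to right, this step is an oxidation of a pyridine at nitrogen to its N-oxide by a dioxirane. Partner A is `COC(=O)Cc1cc[n:6]cc1`, which bears N6, and partner B is `[CH2:5]1[O:7][O:9]1`, which bears C5, O7 and O9.

Partner A is a six-membered ring with the nitrogen N6 opposite the ring carbon that carries a methylene, and that methylene leads on to the ester group. Partner B is a three-membered ring of C5, O7 and O9, and C5 carries only hydrogens. The drawing asks for three changes: N6-O7 forms, O7-O9 breaks and O7-C5 breaks. O7 moves over to the nitrogen, and C5 stays behind with O9.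

To the forecaster the lone pair on N6 was a good donor. The forecaster reasoned that the saturated methylene would insulate the ring from the ester group. With nothing attached to C5 beyond hydrogens, the peroxide ring should be an especially eager electrophile. The forecaster inferred an easy attack from these points. The forecaster then put a figure on the barrier. The same driving force should place the transition state early. N6-O7 should still be long at that point, and O7-O9 should be stretched from its resting value. The forecaster assigned each of these two bonds a figure of its own.

Now to the calculation, beginning with the geometry of the saddle point and the new bond. The path ends with N6-O7 measuring 1.28 Å at the product end of the path, and its saddle point has N6-O7 measuring 1.77 Å at the transition state. The forecast of 2.00 Å for N6-O7 came out 0.23 Å too long.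

The peroxide link is the next bond to look at. It starts with O7-O9 measuring 1.49 Å at the reactant end of the path and moves on to O7-O9 measuring 1.95 Å at the transition state. The forecast of 1.88 Å for O7-O9 came out 0.07 Å too short, which counts as a hit.

The ring bond that also has to go starts with O7-C5 measuring 1.38 Å at the reactant end of the path and moves on to O7-C5 measuring 1.45 Å at the transition state.

Lengths alone leave open how far each bond has come, so bond orders are the next thing to read. By bond order is meant the Wiberg bond order in the IAO basis, by charge the IAO charge, at B3LYP-D3(BJ)/def2-SVP. The saddle point carries an N6-O7 bond order of 0.51 at the transition state and an O7-O9 bond order of 0.44. Beside them stand an O7-C5 bond order of 0.83 and an O9-C5 bond order of 1.19.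

How far along the way does that put each bond? N6-O7 has covered 41% of the way to its product bond order. O7-O9 has covered 56% of the way to its product bond order. O7-C5 has covered 14% of the way to its product bond order. On average the three forming and breaking bonds stand at 37% of their change in bond order. The blind forecast that the transition state would be early holds: the saddle point is early. The path runs in one stage, and along the path O7-O9 changes before O7-C5.

Where does the electron density go on the way up? The nitrogen N6 starts with a charge of -0.29 e on N6 at the reactant end of the path and arrives at a charge of -0.01 e on N6 at the transition state. The oxygen that stays with the carbon starts with a charge of -0.23 e on O9 at the reactant end of the path and arrives at a charge of -0.49 e on O9 at the transition state.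

That leaves the energies. Energies are given in electronic energy at ωB97M-V/def2-TZVP//B3LYP-D3(BJ)/def2-SVP in the gas phase and a barrier is counted from the separated molecules, unless something else is named. Which of the two orbital pairings lies closer? On that question, the gap from the HOMO of partner A to the LUMO of partner B at B3LYP-D3(BJ)/def2-SVP, 6.2 eV, is smaller than the gap from the HOMO of partner B to the LUMO of partner A at B3LYP-D3(BJ)/def2-SVP, 6.6 eV.

What does it cost to bend each molecule into its saddle-point shape? Here the electronic distortion energy of partner A at B3LYP-D3(BJ)/def2-SVP in the gas phase, 1.7 kcal/mol, is smaller than that of partner B, 33.0 kcal/mol. Set against that cost is an electronic interaction energy of -25.3 kcal/mol between the two distorted partners at the transition state at B3LYP-D3(BJ)/def2-SVP in the gas phase.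

Across the whole step the calculation arrives at a -27.0 kcal/mol reaction energy between the separate, relaxed molecules of the two sides, in electronic energy at ωB97M-V/def2-TZVP//B3LYP-D3(BJ)/def2-SVP in the gas phase.

The height of the climb comes last. One set of structures, the saddle point and the minima on both sides as optimised at B3LYP-D3(BJ)/def2-SVP, gives a barrier in electronic energy above the separated molecules in the gas phase of 9.5 kcal/mol at B3LYP-D3(BJ)/def2-SVP, 12.8 kcal/mol at B3LYP/6-31G(d), 10.1 kcal/mol at B3LYP-D3(BJ)/def2-TZVP, 14.2 kcal/mol at PBE0-D3(BJ)/def2-TZVP and 20.3 kcal/mol at ωB97M-V/def2-TZVP. The blind forecast of 11.0 kcal/mol for the barrier in electronic energy above the separated molecules at ωB97M-V/def2-TZVP//B3LYP-D3(BJ)/def2-SVP in the gas phase came out 9.3 kcal/mol too low.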